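The bonds to be made and broken are read from the labels of `O=[S@@:4]1[O:8][CH2:7][CH:2]=[CH:1][C@H:5]1c1ccco1>>O=[S:4]=[O:8].c1coc(/[CH:5]=[CH:1]\[CH:2]=[CH2:7])c1`. As drawn, from left to right, this step is a retro-hetero-Diels-Alder loss of sulfur dioxide from a sultine to a diene. The reactant `O=[S@@:4]1[O:8][CH2:7][CH:2]=[CH:1][C@H:5]1c1ccco1` is a six-membered ring of S4, O8, C7, C2, C1 and C5. S4 stands in that ring between O8 and C5 and carries one further oxygen outside the ring, doubly bonded to it. C7 is a methylene carbon joined to O8 and C2. C2 and C1 each bear one hydrogen and share the carbon-carbon double bond of the ring. C5 bears one hydrogen and a furan ring, attached through the furan carbon next to the furan oxygen; S4 and C5 are both drawn as stereocentres. Two bonds break, C5-S4 and C7-O8, and no bond forms between atoms that were apart. The product side holds two molecules. One is sulfur dioxide, made of S4, O8 and the oxygen that stood outside the ring; O8-S4 rises to a double bond. The other is an open-chain diene with the carbons C5, C1, C2 and C7 in a row: C5-C1 and C2-C7 each rise to a double bond, and C1-C2 drops to a single bond. Across the C5-C1 double bond, the furan ring and C2 are drawn cis, and C7 is a methylene end. All energies are electronic energies in the gas phase; the geometries come from B3LYP-D3(BJ)/def2-SVP and stay the same at both levels; each reaction energy is taken between the separate, relaxed molecules of the two sides. From B3LYP-D3(BJ)/def2-SVP to ωB97M-V/def2-TZVP this step's reaction energy goes from 9.9 kcal/mol to 6.0 kcal/mol; the shift is -3.9 kcal/mol. Over 326 counted steps of this class, the shift has a median of -5.8 kcal/mol, eight of ten from -6.9 kcal/mol to -4.1 kcal/mol; among those counted, this step lies over that span. With a further step of this class in hand, the reaction energy at ωB97M-V/def2-TZVP is estimated as the one at B3LYP-D3(BJ)/def2-SVP less 5.8 kcal/mol, usually to within 1.7 kcal/mol (how far the span above reaches from its median); the margin is on the shift between the two levels alone, not on how accurate either level is. This step by the rule: 9.9 kcal/mol less 5.8 kcal/mol comes to 4.1 kcal/mol; the calculation at ωB97M-V/def2-TZVP has 6.0 kcal/mol; 1.9 kcal/mol apart, outside the margin.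

How often such an estimate holds was counted on some computed cases of the class; for further cases it may hold less often.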